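Start with what is drawn. The reactant `NCC(N)[O:5][CH3:7]` is a methyl ether. The methyl carbon C7 hangs on the oxygen O5, and on the other side of O5 sits a carbon that bears an amino group and an aminomethyl arm. None of these nitrogen groups is attached to C7; the only heavy atom next to the reacting carbon is O5. The products are `[H]/[C-:7]=[O+:5]/C(N)CN` and `[H][H]`. Both leaving hydrogens come off the same carbon: C7-H7a breaks, C7-H7b breaks, and H7a-H7b forms. The three reacting atoms C7, H7a and H7b make up a ring of three in the transition state. What stays behind is drawn with a formal negative charge on C7 and a formal positive charge on O5.

What would one expect from these drawings alone? The forecaster reasoned that no base, catalyst or second molecule helps, so the two hydrogens would have to find each other on one carbon while both of their bonds to it stretch. It reasoned that the oxygen lone pair should support the carbon that is left short of substituents, and that this support should already ease the transition state. The forecaster thought the amino groups beyond the oxygen would only tune this effect. Trading two strong bonds to hydrogen for one bond between the hydrogens was still expected to cost a great deal, and the barrier was guessed accordingly. The forecaster argued that a step so costly should have a transition state that looks like the products. It also held that one hydrogen should leave in front of the other, and it expected C7-H7a to be that one. The whole event was expected to pass over one barrier with no resting place on the way.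

Now to the path itself, and two conventions are needed. On energies: unless something else is named, an energy here is an electronic energy at B3LYP-D3(BJ)/def2-SVP in the gas phase, and a barrier is counted from the minimum at the reactant end of the path. On bonding: the bond orders are of Wiberg's kind, in the IAO basis and the charges are IAO charges.

The place to look at is the top of the climb, with an eye on how close H7a and H7b have come and how each still holds on to C7: at 42% of the stretch of the path in which the bonds change the electronic energy at B3LYP-D3(BJ)/def2-SVP in the gas phase is 86.0 kcal/mol above the minimum at the reactant end of the path, with H7a-H7b at 0.92 Å (bond order 0.45), C7-H7a at 1.32 Å (0.51), C7-H7b at 1.88 Å (0.44). For the height of that point the calculation gives a barrier of 86.0 kcal/mol in electronic energy above the minimum at the reactant end of the path at B3LYP-D3(BJ)/def2-SVP in the gas phase. With the second functional on the same geometries the calculation gives a barrier of 89.4 kcal/mol in electronic energy above the minimum at the reactant end of the path at ωB97M-V/def2-TZVP//B3LYP-D3(BJ)/def2-SVP in the gas phase. On the height, the blind forecast of 88.0 kcal/mol for the barrier in electronic energy above the minimum at the reactant end of the path at B3LYP-D3(BJ)/def2-SVP in the gas phase came out 2.0 kcal/mol too high, which counts as a hit.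

Where does this top sit along the way? On that question, the blind forecast that the transition state would be late does not hold: judged by how far the bond changes have come, the transition state is central.

Do the two bonds from C7 to hydrogen go one by one? On the sequence, the forecast that C7-H7a would change before C7-H7b along the path has the numbers leaning against it: they put C7-H7b ahead, though not by enough on every measure for a firm call.

What remains is the far end of the stretch, where the thing to check is whether the hydrogen molecule stands free of C7: at 99% of the stretch of the path in which the bonds change the electronic energy at B3LYP-D3(BJ)/def2-SVP in the gas phase is 79.4 kcal/mol above the minimum at the reactant end of the path, with H7a-H7b at 0.77 Å (bond order 0.92), C7-H7a at 2.05 Å (0.07), C7-H7b at 2.66 Å (0.06).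

As for the overall course between the two ends, the blind forecast that the path would run in one stage holds: the path has a single stage.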